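The bonds to make in `C[N:4]=[N+:3]=[N-:1].COC(=O)[C:9](CO)=[CH2:7]>>COC(=O)[C@:9]1(CO)[N:1]=[N:3][N:4](C)[CH2:7]1` are N4-C7 and N1-C9; N4-N3 and C7-C9 each drop to a single bond. The step drawn here, read from left to right, is a 1,3-dipolar cycloaddition of an azide to an alkene.

Note to self on the azide, `C[N:4]=[N+:3]=[N-:1]`: it is a chain of three nitrogens. N4 carries the methyl group and is drawn double-bonded to N3. N3 is the middle atom and bears the formal plus charge. N1 is the open end and bears the formal minus charge, with no substituent on it. N3-N1 is drawn double here and double again in the product, so the drawing alone shows no change in that bond.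

The alkene is `[CH2:7]=[C:9](CO)C(=O)OC`. C7 is the methylene end, with two hydrogens on it. C9 is the other alkene carbon and has no hydrogen: it carries a methyl ester group and a hydroxymethyl group, each joined through its carbon. Both groups are drawn the same on the two sides of the arrow.

Watch the pairing as drawn: the methyl-bearing N4 goes to the methylene carbon C7, and the bare N1 goes to C9, the carbon with the two groups.

What is new in `COC(=O)[C@@:9]1(CO)[CH2:7][N:4](C)[N:3]=[N:1]1` is a five-membered ring closed by those two bonds, with a double bond between N1 and N3. C9 is now a stereocentre, bearing N1, C7 and both its groups, and N4 bears its methyl group, N3 and C7.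

Geometries from B3LYP-D3(BJ)/def2-SVP; on them electronic energies in the gas phase, barriers from the separated molecules. This step's barrier reads 10.7 kcal/mol at B3LYP-D3(BJ)/def2-SVP and 16.8 kcal/mol at ωB97M-V/def2-TZVP, a move by +6.1 kcal/mol. Its class, 443 steps computed alike, has a median of +6.3 kcal/mol for that change, with eight of ten from +5.4 kcal/mol to +7.2 kcal/mol: this step lies inside that span. What to allow for on a next step of this class computed alike: 0.9 kcal/mol around the barrier at B3LYP-D3(BJ)/def2-SVP with the class's median added, as in eight of ten or more of these steps. For this step the sum is 17.0 kcal/mol and the barrier at ωB97M-V/def2-TZVP 16.8 kcal/mol: 0.2 kcal/mol apart, within the allowance.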